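`C=C[N:3]=[N+:2]=[N-:1].COC(=O)CC[C:5]#[CH:4]>>C=C[n:3]1[n:2][n:1][cH:4][c:5]1CCC(=O)OC`

`C=C[N:3]=[N+:2]=[N-:1].CC(=O)OCC[C:5]#[CH:4]>>C=C[n:3]1[n:2][n:1][cH:4][c:5]1CCOC(C)=O`

The pair shown is made of two reactions of a single class: from left to right as drawn, a 1,3-dipolar cycloaddition of an azide to an alkyne each time.

Both reactions start from the same azide, with a vinyl group on N3 and the nitrogen chain running from N3 through N2 to N1. Each partner is a terminal alkyne, with hydrogen on C4 and a carbon chain on C5. In the (methoxycarbonyl)methyl member that chain ends in a methyl ester; in the acetoxymethyl member it ends in an acetate. The right-hand side of each reaction is a single molecule, built on a five-membered ring of three nitrogens and two carbons. That ring has two bonds the left-hand side lacks: N3-C5 and N1-C4. The C5-C4 triple bond is gone, and those two carbons share a ring bond in its place. C5 bears a methylene, and that methylene bears the changed group, on the alkyne and on the ring alike, so the group stands one carbon away from C5. In the (methoxycarbonyl)methyl member the group's own methylene holds the carbonyl carbon, with the methoxy oxygen beyond it. In the acetoxymethyl member that methylene holds the acetate oxygen, with the carbonyl carbon beyond it.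

Which member has the lower, that is the more negative, reaction energy is said only for differences above 1.0 kcal/mol; the structures of reactants and products were optimised once, at B3LYP-D3(BJ)/def2-SVP, and both levels use them; a reaction energy is, for both members, the difference between the separate, relaxed molecules of the two sides, left-hand side subtracted from right-hand side; neither the kind of energy nor the medium changes: each number is an electronic reaction energy in the gas phase.

The (methoxycarbonyl)methyl member has a reaction energy of -65.7 kcal/mol at B3LYP/def2-SVP, the acetoxymethyl member one of -66.8 kcal/mol; the acetoxymethyl member's reaction energy is the lower of the two, by 1.1 kcal/mol.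

For the reaction energy at B3LYP-D3(BJ)/def2-SVP the calculation returns -72.8 kcal/mol for the (methoxycarbonyl)methyl member and -73.7 kcal/mol for the acetoxymethyl member, 0.9 kcal/mol from each other: no lower member is named.

On paper, the acetoxymethyl member's reaction forwards and the (methoxycarbonyl)methyl member's backwards add up to an exchange, whose energy is the acetoxymethyl member's reaction energy less the (methoxycarbonyl)methyl member's.

Between B3LYP/def2-SVP and B3LYP-D3(BJ)/def2-SVP the shifts in reaction energy are -7.1 kcal/mol for the (methoxycarbonyl)methyl member, -6.9 kcal/mol for the acetoxymethyl member: the difference goes from -1.1 kcal/mol to -0.9 kcal/mol, a change of 0.2 kcal/mol.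

Within the class (420 counted pairs from 327 reactions), one reaction energy shifts by 6.4 kcal/mol and a pair's difference by 0.5 kcal/mol (median sizes); in eight pairs out of ten the difference changes by 1.0 kcal/mol at most; 267 pairs can be ranked at B3LYP/def2-SVP, and at B3LYP-D3(BJ)/def2-SVP the ranking is unchanged in 229, reversed in 3 and lost, as too close, in 35; this pair was itself counted.

For one more pair from the class, take the difference at B3LYP-D3(BJ)/def2-SVP to be its value at B3LYP/def2-SVP: within 1.0 kcal/mol of that value eight times out of ten; in 229 of the 267 ranked pairs the lower member stays the same; the 0.5 kcal/mol of a difference compares with 6.4 kcal/mol for a reaction energy on its own: at least double; the counts compare one setting with the other and give no verdict on either level.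

This pair's own difference changes by 0.2 kcal/mol between the two settings, within the rule's 1.0 kcal/mol; and a ranking is possible at B3LYP/def2-SVP (the acetoxymethyl member lower) but not at B3LYP-D3(BJ)/def2-SVP.

How often such an estimate holds was counted on some computed cases of the class; for further cases it may hold less often.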